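In `C[S@:9](=[O:5])[CH2:8]/[CH:2]=[CH:3]/Cc1ccccc1>>C[S:9][O:5][C@H:3](Cc1ccccc1)[CH:2]=[CH2:8]`, C3-O5 has to be made and C8-S9 has to be broken. As drawn, from left to right, this step is a [2,3]-sigmatropic rearrangement of an allylic sulfoxide or selenoxide (the Mislow-Evans type). The reactant is an open chain with a sulfoxide at one end and a benzyl group at the other. S9 carries a methyl group, the oxygen O5 and the methylene carbon C8, and it is the one stereocentre of the drawn molecule. C8 is joined to C2, and C2 is joined to C3 by a trans double bond. C2 holds one hydrogen. C3 holds one hydrogen and the benzyl group, whose methylene links it to the phenyl ring. Both structures are drawn without formal charges. O5 has to reach C3, the carbon at the other end of the double bond from the sulfur-bearing chain carbon, while S9 lets go of C8. Three bonds change their order as drawn: C2-C8 rises to a double bond, C3-C2 drops to a single bond, and S9-O5 drops to a single bond. At the saddle point the reacting atoms form a ring of five atoms: C3, O5, S9, C8 and C2. The methyl group, the phenyl ring and the benzyl methylene stand outside that ring, and none of their bonds is among those that change. The product is a sulfenate ester with a terminal vinyl group made of C2 and C8. C3 is now the stereocentre and bears O5, the vinyl group, the benzyl group and one hydrogen, while S9 bears O5 and the methyl group. Electronic energies in the gas phase, barriers from the reactant at its lowest located minimum; both levels on geometries from B3LYP-D3(BJ)/def2-SVP. From M06-2X/def2-TZVP to ωB97M-V/def2-TZVP this step's barrier goes from 22.7 kcal/mol to 23.3 kcal/mol: by +0.6 kcal/mol. Its class, 114 steps computed alike, has a median of +0.5 kcal/mol for that change, with eight of ten from -0.2 kcal/mol to +1.0 kcal/mol: this step lies inside that span. A small median move, +0.5 kcal/mol: what counts on a next step of this class computed alike is the allowance, 0.7 kcal/mol around the barrier at M06-2X/def2-TZVP with the median added: it held in eight of ten or more of these steps. For this step too the sum came within the allowance: 23.2 kcal/mol, 0.1 kcal/mol from its barrier at ωB97M-V/def2-TZVP; without the median added the miss is 0.6 kcal/mol; this step is one of the 114 steps counted.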